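Student: Which groups sit on the reacting atoms of this step, and which bonds are new in its product?

Tutor: Look at the reacting atoms in the step as drawn: `C/[N+:3]([CH2-:1])=[CH:2]/C#N.C/[CH:4]=[CH:7]/C#N>>C[N:3]1[CH2:1][C@H:7](C#N)[C@@H:4](C)[C@H:2]1C#N`. The step drawn here, read from left to right, is a 1,3-dipolar cycloaddition of an azomethine ylide to an alkene. In the ylide, N3 carries a methyl group and a formal positive charge, and it is bonded to two carbons. C1 is a methylene end with a formal negative charge. C2 is double-bonded to N3 and carries one hydrogen and a cyano group. The second molecule is an alkene with a trans double bond between C4 and C7: C4 carries a methyl group and one hydrogen, C7 a cyano group and one hydrogen. The product side holds one molecule, a five-membered ring of N3, C1, C7, C4 and C2, with a neutral nitrogen. C2-C4 and C1-C7 are the new bonds: C2 is now bonded to the methyl-bearing carbon, C1 to the cyano-bearing one. C4-C7 drops to a single bond, and the double bond at N3 is drawn single in the ring. No link between two atoms is lost outright. The product drawing fixes the configuration at C2, C4 and C7. All energies are electronic energies in the gas phase; both levels are run on one set of geometries, from B3LYP-D3(BJ)/def2-SVP; reaction energies are differences between the separate, relaxed molecules of the two sides. At B3LYP-D3(BJ)/def2-SVP this step's reaction energy is -53.7 kcal/mol; at B3LYP-D3(BJ)/def2-TZVP it is -47.5 kcal/mol: a shift of +6.2 kcal/mol. Over 449 counted steps of this class, the median shift is +6.7 kcal/mol, with eight of ten between +5.9 kcal/mol and +8.0 kcal/mol; among those counted, this step lies inside that span. With a further step of this class in hand, the estimate of the reaction energy at B3LYP-D3(BJ)/def2-TZVP is the value at B3LYP-D3(BJ)/def2-SVP plus 6.7 kcal/mol; the margin is 1.3 kcal/mol (how far the span above reaches from its median); that margin is on the change of level alone. Worked on this step, -53.7 kcal/mol plus 6.7 kcal/mol makes -47.0 kcal/mol, against -47.5 kcal/mol at B3LYP-D3(BJ)/def2-TZVP, 0.5 kcal/mol away, inside the margin. This step's reaction energy is better taken from ωB97M-V/def2-TZVP, which on the same geometries gives -61.6 kcal/mol.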